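Let us draw the first structure and look at it calmly: `CCOC(O)ON`, and with the labels we shall need, `C[CH2:2][O:1][CH:5]([OH:8])[O:7]N`. The centre of it is C5, a carbon with one hydrogen and three oxygens around it. O1 ties C5 to the ethyl group, whose methylene carbon is C2. O8 is a hydroxyl oxygen. O7 bears the amino group. Going round from the ethyl group we read C2, O1, C5, O8, and between O8 and C2 the drawing has a gap. What does the opening step do with these four atoms? In step 1 C2-O8 forms and C2-O1 and O8-C5 break. At the saddle point the reacting atoms form a ring of four atoms: C2, O1, C5 and O8.

Now the product side, which we draw as two molecules, `CCO` and `NOC=O`, with labels `C[CH2:2][OH:8]` and `N[O:7][CH:5]=[O:1]`. The one is ethanol: the ethyl group sits on O8, which is a hydroxyl oxygen here too. In the other molecule C5 has two oxygens: O7 with its amino group, and O1, to which it is now drawn with a double bond. We set the two drawings side by side. In the reactant the ethyl group is on O1; in the product it is on O8. In the reactant C5 is a carbon with three single bonds to oxygen; in the product it is a formyl carbon.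

How far has each of these bonds come at the saddle point? A word on terms: by bond order is meant the Wiberg bond order in the IAO basis, by charge the IAO charge, at B3LYP-D3(BJ)/def2-SVP on the data set's geometries. The optimised saddle point has C2-O8 at 2.17 Å and C2-O1 at 2.36 Å and O8-C5 at 1.51 Å at the saddle point of step 1. For the two bonds at C2 the calculation finds C2-O8 with a bond order of 0.32 and C2-O1 with a bond order of 0.31. Around C5 there is O8-C5 with a bond order of 0.77 and C5-O1 with a bond order of 1.31.

And how high does this saddle point lie? All energies here are electronic energies, without zero-point or thermal corrections, at B3LYP-D3/TZVP in the gas phase; a barrier counts from the side before its step, each molecule optimised on its own. From the RGD1 data set come the energies, at B3LYP-D3/TZVP; from us the bond orders and charges, at B3LYP-D3(BJ)/def2-SVP on its geometries; the set tied each saddle point to its reaction by a trained classifier and reports no path followed from any of them at a DFT level. For this change of the ethyl group from one oxygen to the other the computed result is a barrier of 62.6 kcal/mol for step 1. Between the two sides there is a reaction energy of 0.2 kcal/mol for step 1.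

We want to draw on, and that calls for a word on the labels. The labels are carried from one step into the next, so that an atom has one label throughout. Where a molecule has several like atoms, which of them gets the label is our convention, no finding.

Now we put ethanol and its partner next to each other, `C[CH2:2][OH:8]` and `N[O:7][CH:5]=[O:1]`. C2 is bonded to O8, and C5 is bonded to O7. The other two pairings, C2 with O7 and O8 with C5, are gaps in the drawing. What does the second step change among these four atoms? In step 2 C2-O7 and O8-C5 form and C2-O8 and C5-O7 break. The reacting atoms at this saddle point form a ring of four atoms: C2, O8, C5 and O7.

That gives the last side, `CCON` and `O=CO`, with labels `C[CH2:2][O:7]N` and `[OH:8][CH:5]=[O:1]`. In the one molecule the ethyl carbon C2 is bonded to O7, which also bears the amino group. The other molecule is formic acid: C5 has the hydroxyl oxygen O8 and the doubly bonded O1. Again we compare drawings. On the reactant side the ethyl group is on O8 and the formyl group on O7; on the product side the ethyl group is on O7 and the formyl group on O8.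

Where do the four bonds stand at the saddle point? This exchange shows C2-O7 at 2.22 Å and O8-C5 at 1.50 Å and C2-O8 at 2.16 Å and C5-O7 at 1.64 Å at the saddle point of step 2. At C2, the forming and the breaking bond come out as C2-O7 with a bond order of 0.32 and C2-O8 with a bond order of 0.32. At C5 the corresponding pair is O8-C5 with a bond order of 0.77 and C5-O7 with a bond order of 0.60. The climb comes out as a barrier of 63.5 kcal/mol for step 2. Read in the other direction, it is a reverse barrier of 62.1 kcal/mol for step 2. Between the sides stands a reaction energy of 1.4 kcal/mol for step 2.

With the last side drawn, we can note what the labels tell of the whole. From the first structure to the last, by the labels: C2-O7 is there at the end and was not at the start; C2-O1 and C5-O7 were there at the start and are not at the end; C2-O8 forms and breaks again on the way; O8-C5 breaks and forms again on the way.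

Now the energies of this chain of steps as a whole, and a caution belongs in front of them. No number here says that a molecule would take this road. Each step stands in the data set as an entry of its own, and we have laid them end to end: one entry's product side is the next entry's reactant side, and its energies in the two entries agree within 0.05 kcal/mol.

Our first group of statements is about the two barriers set on one scale, and about where that scale leaves the last side. The largest barrier is step 2's, 63.5 kcal/mol; the largest rise, 63.7 kcal/mol, runs from the starting molecule to step 2's saddle point; both end at that saddle point: judged by electronic energy, no step of this chain is called the slowest. For the saddle point of the second step, laid out term by term: the products of step 1 lie 0.2 kcal/mol above the starting molecule; step 2's barrier is 63.5 kcal/mol; so its saddle point lies 63.7 kcal/mol above the starting molecule. And for the last side: the end of this chain lies 1.6 kcal/mol above the starting molecule.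

Our second group is about the extremes of the chain, and about the side that stands between the two steps. The largest rise from a point of this chain to a later saddle point is 63.7 kcal/mol, from the starting molecule to the saddle point of step 2. The saddle point of step 2, 63.7 kcal/mol above the starting molecule, is the highest point of this chain. And for ethanol and its partner: from the products of step 1 it is 62.4 kcal/mol back over step 1's saddle point and 63.5 kcal/mol on over step 2's: the way back is the lower one.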